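A: The bonds to settle in `Fc1cc(F)cc(/[CH:9]=[CH:5]/[CH2:7][SiH3:4])c1>>Fc1cc(F)cc([C@H:9]([CH:5]=[CH2:7])[SiH3:4])c1` are Si4-C7, which breaks, and Si4-C9, which forms. In the same step C5-C9 drops to a single bond and C7-C5 rises to a double bond. The step drawn here, read from left to right, is a 1,3-silyl shift of an allylsilane.

B: Walk me along the chain. Where does the silyl group start, and where does it end up?

A: It starts on C7, the methylene end of the three-carbon chain. It ends up on C9, the carbon that carries the ring with its two fluorine atoms.

B: Then two questions are open. How high is the saddle point above the reactant? And is "the barrier" one number, or does it change with the kind of energy, the level and the medium?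

A: Take the convention at the outset: energies are given in electronic energy at ωB97M-V/def2-TZVP//B3LYP-D3(BJ)/def2-SVP in the gas phase, unless something else is named, and a barrier is counted from the reactant at its lowest located minimum. On that basis the calculation finds a barrier of 46.7 kcal/mol in electronic energy above the reactant at its lowest located minimum at ωB97M-V/def2-TZVP//B3LYP-D3(BJ)/def2-SVP in the gas phase.

B: What becomes of that figure with zero-point energy?

A: The saddle point then stands at a barrier of 45.7 kcal/mol in electronic energy with zero-point energy above the reactant at its lowest located minimum at ωB97M-V/def2-TZVP//B3LYP-D3(BJ)/def2-SVP in the gas phase. As a shift, going from electronic energy to electronic energy with zero-point energy at B3LYP-D3(BJ)/def2-SVP in the gas phase moves the barrier, counted from the reactant at its lowest located minimum, by 1.0 kcal/mol, which counts as about the same.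

B: And enthalpy?

A: Here we have a barrier of 45.2 kcal/mol in enthalpy above the reactant at its lowest located minimum at ωB97M-V/def2-TZVP//B3LYP-D3(BJ)/def2-SVP in the gas phase. As a shift, going from electronic energy to enthalpy at B3LYP-D3(BJ)/def2-SVP in the gas phase lowers the barrier, counted from the reactant at its lowest located minimum, by 1.5 kcal/mol.

B: Now free energy, please.

A: The harmonic treatment yields a barrier of 46.9 kcal/mol in free energy (harmonic, 1 atm) above the reactant at its lowest located minimum at ωB97M-V/def2-TZVP//B3LYP-D3(BJ)/def2-SVP in the gas phase. Its shift reads like this: going from electronic energy to free energy (harmonic, 1 atm) at B3LYP-D3(BJ)/def2-SVP in the gas phase moves the barrier, counted from the reactant at its lowest located minimum, by 0.2 kcal/mol, which counts as about the same.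

B: What about the low modes?

A: Treated after Grimme, they lead to a barrier of 46.5 kcal/mol in free energy (low modes after Grimme, 1 atm) above the reactant at its lowest located minimum at ωB97M-V/def2-TZVP//B3LYP-D3(BJ)/def2-SVP in the gas phase. Here too there is a shift: going from electronic energy to free energy (low modes after Grimme, 1 atm) at B3LYP-D3(BJ)/def2-SVP in the gas phase moves the barrier, counted from the reactant at its lowest located minimum, by 0.2 kcal/mol, which counts as about the same.

B: One term still needs pinning down. What is a standard state?

A: The standard state of a dissolved species is the reference concentration to which its free energy is referred. Counted that way, the harmonic figure is a barrier of 46.9 kcal/mol in free energy (harmonic, 1 M) above the reactant at its lowest located minimum at ωB97M-V/def2-TZVP//B3LYP-D3(BJ)/def2-SVP in the gas phase. With the Grimme treatment, the figure is a barrier of 46.5 kcal/mol in free energy (low modes after Grimme, 1 M) above the reactant at its lowest located minimum at ωB97M-V/def2-TZVP//B3LYP-D3(BJ)/def2-SVP in the gas phase.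

B: Keep the geometries and change the level. What happens?

A: On the geometries optimised at B3LYP-D3(BJ)/def2-SVP, the saddle point's and those of the minima on both sides, the barrier in electronic energy above the reactant at its lowest located minimum in the gas phase comes to 47.6 kcal/mol at B3LYP-D3(BJ)/def2-SVP, 49.1 kcal/mol at ωB97X-D/6-311+G(d,p), 47.5 kcal/mol at ωB97X-D/def2-TZVP and 46.7 kcal/mol at ωB97M-V/def2-TZVP.

B: And the shifts, level by level?

A: Set against B3LYP-D3(BJ)/def2-SVP, ωB97X-D/6-311+G(d,p)//B3LYP-D3(BJ)/def2-SVP raises the barrier, counted from the reactant at its lowest located minimum, by 1.5 kcal/mol, both in electronic energy in the gas phase. Next, set against B3LYP-D3(BJ)/def2-SVP, ωB97X-D/def2-TZVP//B3LYP-D3(BJ)/def2-SVP moves the barrier, counted from the reactant at its lowest located minimum, by 0.1 kcal/mol, which counts as about the same, both in electronic energy in the gas phase.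

B: Does a continuum around the molecule move anything?

A: Going from the gas phase to the SMD (solvation model based on density) continuum model of acetonitrile at B3LYP-D3(BJ)/def2-SVP, in electronic energy, moves the barrier, counted from the reactant at its lowest located minimum, by 0.7 kcal/mol, which counts as about the same. Next, going from the gas phase to a conductor-like polarizable continuum model of toluene at B3LYP-D3(BJ)/def2-SVP, in electronic energy, moves the barrier, counted from the reactant at its lowest located minimum, by 0.5 kcal/mol, which counts as about the same. Then, going from the gas phase to the SMD (solvation model based on density) continuum model of toluene at B3LYP-D3(BJ)/def2-SVP, in electronic energy, moves the barrier, counted from the reactant at its lowest located minimum, by 0.2 kcal/mol, which counts as about the same.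

B: Where does the step lead once the silyl group sits on C9?

A: The step has a reaction energy in electronic energy between the minima at the two ends of the path at ωB97M-V/def2-TZVP//B3LYP-D3(BJ)/def2-SVP in the gas phase that comes to 4.6 kcal/mol. It also has a reaction energy in electronic energy between the minima at the two ends of the path at B3LYP-D3(BJ)/def2-SVP in the gas phase that comes to 6.4 kcal/mol.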